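`[CH:7]#[N+:1][NH-:2].C[C:4](CO)=[CH2:9]>>C[C@:4]1(CO)[CH:7]=[N:1][NH:2][CH2:9]1`

`[CH:7]#[N+:1][NH-:2].CC[C:4](C)=[CH2:9]>>CC[C@:4]1(C)[CH:7]=[N:1][NH:2][CH2:9]1`

The two reactions drawn here belong to one class: read from left to right, each is a 1,3-dipolar cycloaddition of a nitrile imine to an alkene.

The hydroxymethyl member and the ethyl member start from the same nitrile imine, a three-atom chain: C7, with one hydrogen, is triple-bonded to the positive N1, and N1 is joined to the negative N2, which has one hydrogen. The alkene partner in each has a methylene end, C9, double-bonded to C4, and C4 carries a methyl group. In both, two bonds form, C7-C4 and N2-C9. The C4-C9 double bond drops to a single bond and the C7-N1 triple bond drops to a double bond; no bond breaks outright. One group is changed, and it sits directly on C4, an atom that gains a bond: the hydroxymethyl member has a hydroxymethyl group there, the ethyl member an ethyl group. Each product is a five-membered ring of C4, C7, N1, N2 and C9, with a double bond between C7 and N1, a hydrogen still on N2, and C4 carrying its methyl group and the changed group.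

Each structure is the one optimised at B3LYP-D3(BJ)/def2-SVP, whatever the level of its energy; a gap is called only where it is larger than 1.0 kcal/mol; a barrier means, for both members, the height above the separated molecules; every barrier below is an electronic energy in the gas phase.

For the hydroxymethyl member the barrier at B3LYP-D3(BJ)/def2-SVP is 6.9 kcal/mol, for the ethyl member it is 8.2 kcal/mol: the two lie 1.3 kcal/mol apart, and the hydroxymethyl member has the lower barrier.

At ωB97M-V/def2-TZVP the calculation gives 10.0 kcal/mol for the hydroxymethyl member and 11.6 kcal/mol for the ethyl member; the hydroxymethyl member's is the lower by 1.6 kcal/mol.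

From B3LYP-D3(BJ)/def2-SVP to ωB97M-V/def2-TZVP the hydroxymethyl member's barrier moves by +3.1 kcal/mol and the ethyl member's by +3.4 kcal/mol; taken as the ethyl member's barrier less the hydroxymethyl member's, the gap is +1.3 kcal/mol at B3LYP-D3(BJ)/def2-SVP and +1.6 kcal/mol at ωB97M-V/def2-TZVP, a move of 0.3 kcal/mol.

Across 52 counted pairs of 65 reactions in this class, the same change of level moves a barrier by 3.6 kcal/mol in the median and a pair's gap by 0.2 kcal/mol, sizes without sign; eight of ten gaps move by 0.4 kcal/mol or less; of the 33 pairs whose gap is called at B3LYP-D3(BJ)/def2-SVP, the order is kept at ωB97M-V/def2-TZVP by 32, turned round by none and too close to call for 1; this pair is among those counted.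

Turning to a further pair of the class, what the gap is at B3LYP-D3(BJ)/def2-SVP serves as the estimate at ωB97M-V/def2-TZVP, and 0.4 kcal/mol is what eight of ten keep within; against a gap's 0.2 kcal/mol, a barrier's own median move is 3.6 kcal/mol: twice as much or more; what is counted is how the change of level carries through a pair, not the error of either level.

This pair's own move of the gap, 0.3 kcal/mol, lies within the 0.4 kcal/mol of eight in ten; the pair's order holds: the hydroxymethyl member has the lower barrier at B3LYP-D3(BJ)/def2-SVP and at ωB97M-V/def2-TZVP.

How often such an estimate holds was counted on some computed cases of the class; for further cases it may hold less often.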